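In `F[C@@H:6]1[CH2:9][C@H:4]2[CH:2]=[CH:11][C@@H:7]1[CH:3]=[CH:8]2>>F[CH:6]=[CH2:9].[cH:4]1[cH:2][cH:11][cH:7][cH:3][cH:8]1` the bonds that have to be broken are C4-C9 and C7-C6, and no pair of atoms that is unbonded in the reactant ends up bonded. As drawn, from left to right, this step is a retro-Diels-Alder loss of an alkene from a bicyclooctadiene to an arene.

What is the reactant? It is a bicyclic skeleton with two bridgehead carbons, C4 and C7. Three bridges of two carbons each join them: C2 and C11, linked by a double bond; C8 and C3, linked by a double bond; and C9 and C6, linked by a single bond. C4 is bonded to C2, C8 and C9, while C7 is bonded to C11, C3 and C6. Any two of the bridges make up a six-membered ring.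

What sits at the reacting atoms? C6 bears the fluorine, the one substituent of the skeleton, and a hydrogen. C9 is a methylene carbon. C4 and C7 each bear one hydrogen, as does each of the four alkene carbons. The drawing fixes the configuration at C4, C6 and C7.

Where do the two broken bonds lie? C4-C9 ties the saturated bridge to one bridgehead, and C7-C6 ties it to the other. With both gone, the saturated bridge is detached from the skeleton as one two-carbon unit, and the other six carbons stay joined as a single ring.

What is new in the products? C6-C9 rises to a double bond, which makes that unit fluoroethene, with the fluorine and a hydrogen on C6 and two hydrogens on C9. The ring of C4, C2, C11, C7, C3 and C8 is now benzene: C4-C2, C4-C8, C11-C7 and C7-C3 gain double-bond character, and C2-C11 and C3-C8 are now bonds of the same arene ring, with one hydrogen on each carbon.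

Both barriers count from the reactant at its lowest located minimum, at B3LYP-D3(BJ)/def2-SVP, with geometries and harmonic frequencies of that level, as an ideal gas at 298.15 K and 1 atm; in this class one molecule passes through the saddle point. The Gibbs free energy of activation is the electronic barrier plus the changes in zero-point energy and thermal enthalpy, plus the entropy term, which is minus the temperature times the change in entropy. 31.6 kcal/mol in electronic energy, 28.6 kcal/mol in free energy: a correction of -3.0 kcal/mol. By itself the entropy term is -0.7 kcal/mol: on one molecule's way to the saddle point, translation and nearly all rotation stay as they were. In the 113 reactions counted for this class the median correction is -3.0 kcal/mol, four in five from -3.4 kcal/mol to -2.7 kcal/mol; here it lies inside that range. Among these reactions a correction of -3.0 kcal/mol brought the electronic barrier to the one in free energy, within a margin of 0.4 kcal/mol, in at least four cases in five. Here: 31.6 kcal/mol less 3.0 kcal/mol leaves 28.6 kcal/mol, against 28.6 kcal/mol computed: 0.0 kcal/mol apart, inside the margin. With the geometries unchanged, a better level, ωB97M-V/def2-TZVP, gives this step an electronic barrier of 39.0 kcal/mol.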